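`CO/[CH:6]=[CH:5]\[CH:3]=[CH2:8].C/[CH:2]=[CH:1]/C#N`

The forecaster thought first of the two substituents at the ends of the reacting chains. The methoxy group on C6 was thought to make C8 the best donor end, and the cyano group on C1 was thought to make C2 the best acceptor end. What do the drawn structures demand? Two bonds must form, C8-C1 and C6-C2, and a ring of six carbons closes in the product. C3-C5 rises to a double bond, while C8-C3, C5-C6 and C1-C2 each drop to a single bond. To the forecaster this pairing was a mismatch, since the best donor end would meet the cyano-bearing carbon and the best acceptor end would meet C6.

How would the two new contacts compare? The forecaster reasoned that C8-C1 would tighten easily, with an unsubstituted end meeting a carbon carrying only the cyano group. C6-C2 was expected to stay the longer of the two, with the groups on those carbons getting in each other's way. Where would the transition state stand? The forecaster judged the match between the two ends weak, so the transition state should sit roughly midway between reactants and product. And how high would the pass be? The forecaster argued that the mismatch and the methyl group on C2 would push the barrier above that of a simple activated cycloaddition. It reasoned that the cost of bringing two molecules together should come on top.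

What must be settled before any of this can be tested? We need to know which molecule is which, and how many stages the path has. Partner A is `[CH2:8]=[CH:3]/[CH:5]=[CH:6]\OC`, which bears C3, C5, C6 and C8, and partner B is `C/[CH:2]=[CH:1]/C#N`, which bears C1 and C2. The path runs in one stage, with a single imaginary frequency of 521i cm-1 at the saddle point. At the transition state the reacting atoms form a ring of six atoms, in the exo arrangement.

Now the contacts themselves, one at a time. Between C8 and C1 the optimised structure has a C8-C1 distance of 2.31 Å at the transition state. The forecast of 2.15 Å for C8-C1 is 0.16 Å shorter than the calculated value. The other contact needs the same test, and there the saddle point shows a C6-C2 distance of 2.14 Å. The forecast of 2.40 Å for C6-C2 is 0.26 Å longer than the calculated value. The path ends with a C8-C1 distance of 1.54 Å at the product end of the path and a C6-C2 distance of 1.54 Å.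

Distances alone give no direct measure of bonding, and a second yardstick is needed. Here by bond order is meant the Wiberg bond order in the IAO basis, by charge the IAO charge, at B3LYP-D3(BJ)/def2-SVP. The new contacts stand at a C8-C1 bond order of 0.35 at the transition state and a C6-C2 bond order of 0.41. What of the bonds inside the four-carbon chain? The calculation has a C3-C5 bond order of 1.43, a C8-C3 bond order of 1.48 and a C5-C6 bond order of 1.34. The remaining bond of the set comes out with a C1-C2 bond order of 1.39. How much of the journey does that amount to? C8-C1 has covered 35% of the way to its product bond order, and C6-C2 has covered 42% of the way to its product bond order. On average the two forming bonds stand at 39% of their change in bond order. Where on the way from reactants to product does that place the saddle point? The blind forecast that the transition state would be central does not hold: the transition state is early.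

Now to energies, for which energies are given in free energy (low modes after Grimme, 1 M) at ωB97M-V/def2-TZVP//B3LYP-D3(BJ)/def2-SVP in the gas phase, unless something else is named, and a barrier is counted from the separated molecules. Which orbitals face each other across the new contacts? One pair consists of the HOMO of partner A at -5.6 eV at B3LYP-D3(BJ)/def2-SVP and the LUMO of partner B at -1.4 eV at B3LYP-D3(BJ)/def2-SVP. The opposite pair consists of the HOMO of partner B at -7.6 eV at B3LYP-D3(BJ)/def2-SVP and the LUMO of partner A at -0.6 eV at B3LYP-D3(BJ)/def2-SVP. The gap from the HOMO of partner B to the LUMO of partner A at B3LYP-D3(BJ)/def2-SVP, 7.0 eV, is larger than the gap from the HOMO of partner A to the LUMO of partner B at B3LYP-D3(BJ)/def2-SVP, 4.1 eV. Does charge actually cross between the molecules? Partner A has given up 0.13 e of charge at the transition state, and partner B has taken up 0.13 e of charge at the transition state.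

What does the whole change deliver? Comparing the two sides gives a reaction energy in free energy (low modes after Grimme, 1 M) between the separate, relaxed molecules of the two sides at ωB97M-V/def2-TZVP//B3LYP-D3(BJ)/def2-SVP in the gas phase that comes to -24.4 kcal/mol. That still leaves the price of reaching the saddle point, which has to be itemised. The bill opens with 24.3 kcal/mol of electronic energy to distort partner A into its transition-state shape at B3LYP-D3(BJ)/def2-SVP in the gas phase. Next comes 14.4 kcal/mol of electronic energy to distort partner B into its transition-state shape at B3LYP-D3(BJ)/def2-SVP in the gas phase. Against these stands an electronic interaction energy of -22.1 kcal/mol between the two distorted partners at the transition state at B3LYP-D3(BJ)/def2-SVP in the gas phase.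

Two heights remain to be named. The first is a 16.7 kcal/mol barrier in electronic energy above the separated molecules at B3LYP-D3(BJ)/def2-SVP in the gas phase. The second, the height in question, is a 37.5 kcal/mol barrier in free energy (low modes after Grimme, 1 M) above the separated molecules at ωB97M-V/def2-TZVP//B3LYP-D3(BJ)/def2-SVP in the gas phase. The blind forecast of 30.0 kcal/mol for the barrier in free energy (low modes after Grimme, 1 M) above the separated molecules at ωB97M-V/def2-TZVP//B3LYP-D3(BJ)/def2-SVP in the gas phase lies 7.5 kcal/mol under the calculated value.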